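In `COCC[CH:6]=[O+:3][BH3-:8]>>COCC[CH2:6][O:3][BH2:8]` the bond to be made is H8-C6 and the bond to be broken is B8-H8. The step drawn here, read from left to right, is a hydride shift from boron to carbon in the Lewis adduct of a borane and a carbonyl compound. The molecule on the left is a single species: an aldehyde with a three-carbon chain and a methoxy group on its terminal carbon, whose carbonyl oxygen O3 is bound to boron B8. As drawn, C6 is the carbonyl carbon and carries one hydrogen, and C6-O3 is a double bond. O3 bears a formal positive charge and B8 a formal negative charge. B8 carries three hydrogens, and H8 is one of them. The molecule on the right is an alkoxyborane, a single neutral species made up of the same atoms. C6 is a methylene carbon here, with the former H8 as its second hydrogen. C6-O3 drops to a single bond. B8 is left with two hydrogens, and neither O3 nor B8 bears a formal charge on this side. In this class one molecule becomes another; everything here is at B3LYP-D3(BJ)/def2-SVP in the gas phase, the geometries and harmonic frequencies too; for both reaction energies the reactant side's energy is taken off the product side's: a difference between the reactant and the product, each at its lowest located minimum. The correction of this step is +2.9 kcal/mol: its reaction energy is -37.7 kcal/mol in electronic energy and -34.8 kcal/mol with zero-point energy. Zero-point energy is what vibrations hold even at absolute zero; no molecule is gained or lost here, so the correction reflects stiffer or softer vibrations, not more or fewer of them. Whatever the class, over 14,077 computed steps in which one molecule becomes another, the largest with 26 non-hydrogen atoms, around a median of 0.0 kcal/mol, four in five of the corrections lie from -0.9 kcal/mol to +1.8 kcal/mol; for a step whose class is not counted, that gives: the electronic reaction energy as it stands, margin 1.8 kcal/mol. +2.6 kcal/mol is the median correction of 253 counted steps of this one class; four in five of them lie from +2.1 kcal/mol to +2.8 kcal/mol; this step's own correction lies over that range. The reaction energy with zero-point energy of a further step of this class is estimated by its electronic reaction energy plus 2.6 kcal/mol, the margin being 0.5 kcal/mol, that range's farthest reach from its median; neither margin says how accurate a reaction energy is at this level: each measures the spread of the correction. On this step the coarser rule adds nothing: -37.7 kcal/mol against -34.8 kcal/mol computed, 2.9 kcal/mol apart, outside the coarser rule's margin of 1.8 kcal/mol. The class's rule yields -37.7 kcal/mol plus 2.6 kcal/mol, that is -35.1 kcal/mol, and leaves 0.3 kcal/mol to the computed -34.8 kcal/mol: inside the class's margin of 0.5 kcal/mol; of the two the class's rule lands nearer; since the class's margin is the longer side of the class's range, a step beyond the end nearer the median can still lie inside that margin.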